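Student: Which bonds change in `[H]/N=[C:9](\NC)[C:6](=O)[CH3:5]>>[H]/N=[CH:9]\NC.O=[C:6]=[CH2:5]`, and what margin do I keep on a further step of its kind?

Tutor: The ring of reacting atoms at the saddle point has four atoms: C9, C6, C5 and H5. The class of this step gathers steps that start from one molecule, drawn from two public data sets and recomputed at one level, in each of which, as here, a carbon-hydrogen bond forms, a carbon-carbon bond breaks, a carbon-hydrogen bond breaks and a carbon-carbon single bond becomes a double bond. In the steps of one class the same bonds change and the same ones share an atom; the members have at most 10 non-hydrogen atoms.

Take the reactant atom by atom. C9 has three neighbours: a nitrogen joined to it by a double bond and bearing one hydrogen, another nitrogen joined by a single bond and bearing one hydrogen and a methyl group, and C6. C6 is a carbonyl carbon, which carries a doubly bonded oxygen and is joined by single bonds to C9 and C5. C5 is the carbon of a methyl group, and H5 is one of its three hydrogens.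

In this one step, C5-H5 breaks and C9-H5 forms. C9-C6 breaks too, and the one molecule becomes two. C6-C5 rises to a double bond. One product is ketene, in which C6 bears the oxygen and C5 is a methylene end. In the other product, C9 bears the former H5 where it bore C6.

Both barriers count from the minimum at the reactant end of the path, at B3LYP-D3(BJ)/def2-SVP, with geometries and harmonic frequencies of that level, as an ideal gas at 298.15 K and 1 atm; in this class one molecule passes through the saddle point. To the electronic barrier are added the changes in zero-point energy and thermal enthalpy and the entropy term, which is minus the temperature times the change in entropy. In electronic energy the barrier is 85.6 kcal/mol, in free energy 81.8 kcal/mol: this step's correction comes to -3.8 kcal/mol. -3.1 kcal/mol is the median correction over 270 of the class's steps, and -6.1 kcal/mol to -2.0 kcal/mol holds four in five of them; the step told here lies inside that range. An estimate for a further step of the class: its electronic barrier with 3.1 kcal/mol taken off, give or take 3.0 kcal/mol; at least four counted steps in five bear that out. Checked on this step itself: 82.5 kcal/mol from the rule, 81.8 kcal/mol from the calculation, a distance of 0.7 kcal/mol, inside the margin.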